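Start with the ring as drawn. `O=[C:9]1[CH2:7][CH:5]=[C:1](C(F)(F)F)[CH2:8][O:4]1` is a six-membered lactone: O4, the carbonyl carbon C9, the methylene C7, the alkene carbon C5, the alkene carbon C1 and the methylene C8. The trifluoromethyl group sits on C1. Next to it, C8 carries the ring oxygen O4, while C7 stands between the carbonyl carbon C9 and the alkene carbon C5. The step takes carbon dioxide, `O=[C:9]=[O:4]`, out of the ring and leaves the diene `[CH2:7]=[CH:5][C:1](=[CH2:8])C(F)(F)F`. Two bonds break, C7-C9 and C8-O4. In the same step, C7-C5 and C1-C8 each rise to a double bond, O4-C9 rises to a double bond, and C5-C1 drops to a single bond.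

Before planning around a step like this, I want to ask three things. How high is the barrier? What is the reaction energy? And how far do those two numbers differ from one level of theory to another?

The saddle point and the minima on both sides were optimised at B3LYP-D3(BJ)/def2-SVP, and every other level here is a single point on those geometries. Unless something else is named, an energy here is an electronic energy at B3LYP-D3(BJ)/def2-SVP in the gas phase, and a barrier is counted from the reactant at its lowest located minimum. For the barrier, the calculation finds a 42.2 kcal/mol barrier in electronic energy above the reactant at its lowest located minimum at B3LYP-D3(BJ)/def2-SVP in the gas phase. For the whole step, it has a 2.7 kcal/mol reaction energy in electronic energy between the separate, relaxed molecules of the two sides at B3LYP-D3(BJ)/def2-SVP in the gas phase.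

The next level keeps the functional and changes the basis set, and the step then has a 41.0 kcal/mol barrier in electronic energy above the reactant at its lowest located minimum at B3LYP-D3(BJ)/6-31G(d)//B3LYP-D3(BJ)/def2-SVP in the gas phase. Its balance between the two sides comes out as a 3.6 kcal/mol reaction energy in electronic energy between the separate, relaxed molecules of the two sides at B3LYP-D3(BJ)/6-31G(d)//B3LYP-D3(BJ)/def2-SVP in the gas phase. Set against B3LYP-D3(BJ)/def2-SVP, B3LYP-D3(BJ)/6-31G(d)//B3LYP-D3(BJ)/def2-SVP lowers the barrier, counted from the reactant at its lowest located minimum, by 1.2 kcal/mol, both in electronic energy in the gas phase.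

Now the basis set stays as it was in the optimisation and the functional changes. This level gives a 47.6 kcal/mol barrier in electronic energy above the reactant at its lowest located minimum at PBE0-D3(BJ)/def2-SVP//B3LYP-D3(BJ)/def2-SVP in the gas phase. For the overall step, it gives a 10.0 kcal/mol reaction energy in electronic energy between the separate, relaxed molecules of the two sides at PBE0-D3(BJ)/def2-SVP//B3LYP-D3(BJ)/def2-SVP in the gas phase. Set against B3LYP-D3(BJ)/def2-SVP, PBE0-D3(BJ)/def2-SVP//B3LYP-D3(BJ)/def2-SVP raises the barrier, counted from the reactant at its lowest located minimum, by 5.4 kcal/mol, both in electronic energy in the gas phase.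

Two levels remain, and each differs from the level of the optimisation in both functional and basis set. The first of them has a 46.9 kcal/mol barrier in electronic energy above the reactant at its lowest located minimum at ωB97M-V/def2-TZVP//B3LYP-D3(BJ)/def2-SVP in the gas phase, and for the overall step a 1.9 kcal/mol reaction energy in electronic energy between the separate, relaxed molecules of the two sides at ωB97M-V/def2-TZVP//B3LYP-D3(BJ)/def2-SVP in the gas phase. Set against B3LYP-D3(BJ)/def2-SVP, ωB97M-V/def2-TZVP//B3LYP-D3(BJ)/def2-SVP raises the barrier, counted from the reactant at its lowest located minimum, by 4.7 kcal/mol, both in electronic energy in the gas phase.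

The second has a 45.3 kcal/mol barrier in electronic energy above the reactant at its lowest located minimum at ωB97X-D/6-311+G(d,p)//B3LYP-D3(BJ)/def2-SVP in the gas phase, and for the overall step a 0.9 kcal/mol reaction energy in electronic energy between the separate, relaxed molecules of the two sides at ωB97X-D/6-311+G(d,p)//B3LYP-D3(BJ)/def2-SVP in the gas phase. Set against B3LYP-D3(BJ)/def2-SVP, ωB97X-D/6-311+G(d,p)//B3LYP-D3(BJ)/def2-SVP raises the barrier, counted from the reactant at its lowest located minimum, by 3.1 kcal/mol, both in electronic energy in the gas phase.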